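Which bonds have to change in `CC[C:2](=[O:9])/[CH:8]=[C:7](/C)[O:3][C:6](=O)CC(=O)OC>>CC/[C:2]([O:9][C:6](=O)CC(=O)OC)=[CH:8]/[C:7](C)=[O:3]`, and how far does the barrier of this step depend on the kind of calculation?

O9-C6 has to be made and O3-C6 has to be broken, and both of these bonds belong to the same acyl carbon, C6. As drawn, from left to right, this step is a 1,5-shift of an acyl group between the two oxygens of an enol ester of a 1,3-dicarbonyl compound.

Let us take the reactant atom by atom. C2 is a ketone carbon: it bears the ethyl group, a double bond to O9 and a single bond to C8. C8 carries one hydrogen and a double bond to C7. C7 bears a methyl group and O3. O3 links C7 to C6, the carbonyl carbon of the acyl group. Besides its own carbonyl oxygen, C6 bears a methylene carbon, and that methylene is joined to a methyl ester group.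

The atoms O9, C2, C8, C7 and O3 form an open chain between the two oxygens, and C6 is bonded to one end of it in the reactant and to the other end in the product. Along that chain, C2-C8 rises to a double bond and O9-C2 drops to a single bond. C2 now bears the ethyl group and O9, which holds the acyl group through the new O9-C6 bond. C7-O3 rises to a double bond and C8-C7 drops to a single bond, and C7 is now a ketone carbon with its methyl group.

Counted from the reactant at its lowest located minimum: electronic energies, gas phase, geometries from B3LYP-D3(BJ)/def2-SVP throughout. The barrier of this step: 16.6 kcal/mol at M06-2X/def2-TZVP; 14.3 kcal/mol at ωB97M-V/def2-TZVP; the move, -2.3 kcal/mol. Its class, 208 steps computed alike, has a median of -2.2 kcal/mol for that change, with eight of ten from -2.6 kcal/mol to -1.7 kcal/mol: this step lies inside that span. For a next step of this class computed alike: add the class's median to the barrier at M06-2X/def2-TZVP and allow for 0.5 kcal/mol: in eight of ten or more of these steps the sum lay that near the barrier at ωB97M-V/def2-TZVP. On this step itself 16.6 kcal/mol with the median added gives 14.4 kcal/mol, 0.1 kcal/mol from the 14.3 kcal/mol at ωB97M-V/def2-TZVP: within that allowance; with nothing added the two barriers lie 2.3 kcal/mol apart; this step is one of the 208 steps counted.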